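`N[CH:1]1CC(C=O)[NH:2][CH2:8]1`

Student: In this step a ring comes open; how far does its barrier move between two kinds of calculation, and what should I allow for on a next step of the same sort?

Tutor: Start from the drawing, where an amino group sits on C1 and the ring nitrogen N2 stands next to C8: `N[CH:1]1CC(C=O)[NH:2][CH2:8]1>>[H]/[C-:8]=[NH+:2]/C(C=O)C[CH2:1]N`. Sorted by what happens to the bonds, this step stands with steps that start from one molecule, from two public data sets, recomputed alike, in which likewise a carbon-hydrogen bond forms, a carbon-carbon bond breaks, a carbon-hydrogen bond breaks and a carbon-nitrogen single bond becomes a double bond. Of a structure only the changing bonds, and which of them have an atom in common, decide on membership; 10 non-hydrogen atoms is the largest member's size.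

The reactant is a saturated five-membered ring made of C1, a methylene carbon, a carbon bearing a formyl group, N2 and C8. C1 carries the amino group and one hydrogen. N2 bears one hydrogen, and its ring neighbour other than C8 is the carbon with the formyl group. C8 is a ring methylene joined to C1 and N2, and H8 is one of its two hydrogens. H8 leaves C8 for C1: C8-H8 breaks and C1-H8 forms. In the same step C1-C8 breaks, which opens the ring, and C8-N2 rises to a double bond. At the saddle point C1, C8 and H8 form a ring of three atoms, and N2 lies outside it. The product is an open chain: C1 is a methylene end bearing the amino group, and C8 keeps one hydrogen, with a formal negative charge on C8 and a formal positive charge on N2.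

Gas phase, electronic energies, barriers from the minimum at the reactant end of the path; the geometries come from B3LYP-D3(BJ)/def2-SVP. Between B3LYP-D3(BJ)/def2-SVP and ωB97M-V/def2-TZVP this step's barrier moves by +10.6 kcal/mol: from 65.8 kcal/mol to 76.4 kcal/mol. The 94 steps of its class computed alike show +5.3 kcal/mol in the median for that change, eight of ten between +0.8 kcal/mol and +9.3 kcal/mol: this step lies over the upper end of that span. In eight of ten or more of these steps the class's median, added to the barrier at B3LYP-D3(BJ)/def2-SVP, gave the barrier at ωB97M-V/def2-TZVP to within 4.5 kcal/mol: on a next step of the class computed alike allow for that much. With nothing added this step's barriers at B3LYP-D3(BJ)/def2-SVP and at ωB97M-V/def2-TZVP lie 10.6 kcal/mol apart; with the median added the sum reads 71.1 kcal/mol and misses by 5.3 kcal/mol: outside the allowance. This step is itself among the 94 steps counted.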